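Question: which bonds change when `C[O:1][C:5](O)(O)[OH:7]` adds to `[CH:3]#[C:2]C`, how far has each come at the saddle point, and how high is the barrier?

Read the structures as drawn. C5 carries four oxygen atoms: the methoxy oxygen O1, the hydroxyl oxygen O7 with its hydrogen H7, and two further hydroxyl groups. In the alkyne, C2 bears a methyl group and C3 bears a hydrogen. The products are `[O:7]=[C:5](O)O` and `[CH2:3]=[C:2](C)[O:1]C`. Two bonds form, C3-H7 and C2-O1. Two bonds break, H7-O7 and O1-C5. C5-O7 rises to a double bond, and C2-C3 drops to a double bond. The reacting atoms form a ring of six atoms at the transition state.

The forecaster reasoned that the hydroxyl groups on C5 pull electron density from O1, so that O1-C5 should be the weak point of the reactant. It therefore expected O1-C5 to be further along at the saddle point than C2-O1. The breaking bond was expected to be stretched well beyond a normal single bond, while the forming bond should still be long. The forecaster thought the alkyne a poor partner because the triple bond would be stiff and would have to bend. It reasoned that the release of the carbonic acid and the six-membered arrangement should soften the barrier.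

The RGD1 data set gives the saddle point and the energies: electronic energies at B3LYP-D3/TZVP in the gas phase, each side as the set optimised it, each molecule on its own. Ours, on the set's geometries, are the bond orders (Wiberg, IAO basis) and the IAO charges, at B3LYP-D3(BJ)/def2-SVP. The set assigned the saddle point to this reaction with a trained classifier, and it reports no path followed from it at a DFT level.

The optimised saddle point has lengths of 1.27 Å for C3-H7 and 2.02 Å for C2-O1 and 1.32 Å for H7-O7 and 1.54 Å for O1-C5 at the transition state. For the bond to the alkyne, the forecast of 2.05 Å for C2-O1 was 0.03 Å too long, which counts as a hit. The forecast of 1.95 Å for O1-C5 was 0.41 Å too long.

How far has each bond come? On the hydrogen transfer: H7-O7 stands at 60% of its change in bond order, and C3-H7 stands at 55% of its change in bond order. On the methoxy transfer: C2-O1 stands at 33% of its change in bond order, and O1-C5 stands at 25% of its change in bond order. Within the hydrogen transfer itself, at the transition state, H7-O7 and C3-H7 are about equally far along. Setting hydrogen against oxygen on the alkyne side, at the transition state, C2-O1 is less advanced than C3-H7. On the side of C5, at the transition state, H7-O7 is further along than O1-C5. As to the two bonds of O1, the blind forecast that O1-C5 would be further along than C2-O1 at the transition state has the numbers leaning against it: they put C2-O1 ahead, though not by enough on every measure for a firm call. Over the whole ring, the four forming and breaking bonds have made 43% of their change in bond order on average at the transition state, and the transition state is central.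

Now the energies. The calculation finds a 37.9 kcal/mol barrier above the separate reactants. On this height, the blind forecast of 34.0 kcal/mol for the barrier was 3.9 kcal/mol too low. The two sides compare with a reaction energy that comes to -23.5 kcal/mol. The way back has a reverse barrier above the separate products that comes to 61.4 kcal/mol.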